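In `C[C:3](C)=[CH:4]N` the double bond C3-C4 carries two methyl groups on C3 and an amino group on C4. Its partner `C[NH:9][CH2:7][OH:1]` has a methylene carbon, C7, placed between the hydroxyl oxygen O1, which bears H1, and the methylamino nitrogen N9. The products are `[CH2:7]=[O:1]` and `C[NH:9][CH:4](N)[CH:3](C)C`, and what has to happen can be read from the two sides. H1-C3 forms and N9-C4 forms. O1-H1 breaks and C7-N9 breaks. C7-O1 rises to a double bond, and C3-C4 drops to a single bond. At the saddle point the reacting atoms form a ring of six atoms.

The saddle point and the minima on both sides were optimised at B3LYP-D3(BJ)/def2-SVP in the gas phase; every other level enters as a single point on those structures. Two questions are then open. How high is the barrier at the level of the geometries? By how much does the number differ at each of the other levels?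

One convention applies throughout: unless something else is named, an energy here is an electronic energy at B3LYP-D3(BJ)/def2-SVP in the gas phase, and a barrier is counted from the separated molecules.

The level closest in name to that of the geometries is the one that leaves out the dispersion term, and here at B3LYP-D3(BJ)/def2-SVP, in electronic energy, the D3(BJ) dispersion term lowers the barrier, counted from the separated molecules, by 8.1 kcal/mol. For the second of the other levels, in electronic energy in the gas phase, the change from B3LYP-D3(BJ)/def2-SVP to M06-2X/def2-TZVP//B3LYP-D3(BJ)/def2-SVP raises the barrier, counted from the separated molecules, by 10.0 kcal/mol. For the third, in electronic energy in the gas phase, the change from B3LYP-D3(BJ)/def2-SVP to ωB97M-V/def2-TZVP//B3LYP-D3(BJ)/def2-SVP raises the barrier, counted from the separated molecules, by 8.0 kcal/mol.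

The barriers themselves come in the same order. The starting value is a 29.0 kcal/mol barrier in electronic energy above the separated molecules at B3LYP-D3(BJ)/def2-SVP in the gas phase. With the dispersion term left out, the result is a 37.1 kcal/mol barrier in electronic energy above the separated molecules at B3LYP/def2-SVP//B3LYP-D3(BJ)/def2-SVP in the gas phase. The next single point yields a 39.0 kcal/mol barrier in electronic energy above the separated molecules at M06-2X/def2-TZVP//B3LYP-D3(BJ)/def2-SVP in the gas phase. The remaining one yields a 37.0 kcal/mol barrier in electronic energy above the separated molecules at ωB97M-V/def2-TZVP//B3LYP-D3(BJ)/def2-SVP in the gas phase.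

What of the balance between the two sides? The optimisation level has a reaction energy of -1.3 kcal/mol in electronic energy between the separate, relaxed molecules of the two sides at B3LYP-D3(BJ)/def2-SVP in the gas phase. Its counterpart lacking the dispersion term has a reaction energy of 1.5 kcal/mol in electronic energy between the separate, relaxed molecules of the two sides at B3LYP/def2-SVP//B3LYP-D3(BJ)/def2-SVP in the gas phase. Next stands a reaction energy of 1.2 kcal/mol in electronic energy between the separate, relaxed molecules of the two sides at M06-2X/def2-TZVP//B3LYP-D3(BJ)/def2-SVP in the gas phase. The series closes with a reaction energy of -1.1 kcal/mol in electronic energy between the separate, relaxed molecules of the two sides at ωB97M-V/def2-TZVP//B3LYP-D3(BJ)/def2-SVP in the gas phase.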